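`C/[N+:8]([CH2-:4])=[CH:6]/c1ccc(F)cc1.Cl[C:9]#[CH:2]>>C[N:8]1[CH2:4][CH:2]=[C:9](Cl)[C@H:6]1c1ccc(F)cc1`

`C/[N+:8]([CH2-:4])=[CH:6]/c1ccc(F)cc1.Br[C:9]#[CH:2]>>C[N:8]1[CH2:4][CH:2]=[C:9](Br)[C@H:6]1c1ccc(F)cc1`

The pair shown is made of two reactions of a single class: from left to right as drawn, a 1,3-dipolar cycloaddition of an azomethine ylide to an alkyne each time.

The chloro member and the bromo member start from the same ylide and build the same ring skeleton. On the left-hand side, the ylide has a positive charge on N8, which holds a methyl group and has a double bond to C6. C6 bears the fluorophenyl ring. N8 is also joined to C4, a methylene end with a negative charge. Beside the ylide stands an alkyne with the triple bond C9-C2 and a hydrogen on C2. On the right-hand side stands one neutral molecule, with a five-membered ring running N8, C4, C2, C9, C6. Two bonds form, C6-C9 and C4-C2, and they close that ring. C6-N8 drops to a single bond, and C9-C2 is a double bond on the right-hand side. No atom leaves, and both formal charges are gone. The one change from member to member is the halogen: a chlorine atom in the chloro member, a bromine atom in the bromo member. It stands on C9 on both sides, directly on an atom whose bonds change: at one end of the triple bond on the left, and on the double-bond carbon joined to C6 on the right.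

Neither the kind of energy nor the medium changes: each number is an electronic reaction energy in the gas phase; for both members the reaction energy is taken between the separate, relaxed molecules of the two sides, right-hand side less left-hand side; reactants and products keep the structures optimised at B3LYP-D3(BJ)/def2-SVP, at whichever level their energy is computed; a difference of 1.0 kcal/mol or less is too close to call; above that, the lower reaction energy is the more negative or less positive one.

At B3LYP/def2-SVP the reaction energy of the chloro member is -82.0 kcal/mol and that of the bromo member -80.9 kcal/mol; the chloro member's reaction energy is the lower of the two, by 1.1 kcal/mol.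

For the reaction energy at B3LYP-D3(BJ)/def2-SVP the calculation returns -89.8 kcal/mol for the chloro member and -89.3 kcal/mol for the bromo member; the two differ by 0.5 kcal/mol: too close to call.

Subtracting the chloro member's reaction energy from the bromo member's gives the energy of a formal exchange: the bromo member's reaction forwards, the chloro member's backwards.

From B3LYP/def2-SVP to B3LYP-D3(BJ)/def2-SVP, -7.8 kcal/mol is the shift of the chloro member's reaction energy and -8.4 kcal/mol that of the bromo member's; the difference reads +1.1 kcal/mol at B3LYP/def2-SVP and +0.5 kcal/mol at B3LYP-D3(BJ)/def2-SVP and so changes by 0.6 kcal/mol.

The count for this class covers 545 pairs built from 374 reactions: the median shift of a reaction energy is 7.2 kcal/mol in size, the median change of a difference 0.6 kcal/mol; eight in ten differences change by 1.1 kcal/mol or less; ranking is possible at B3LYP/def2-SVP for 483 pairs: at B3LYP-D3(BJ)/def2-SVP the ranking comes out the same in 462, opposite in none, too close to call in 21; this pair is part of that count.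

For one more pair from the class, take the difference as it stands at B3LYP/def2-SVP and use that value at B3LYP-D3(BJ)/def2-SVP: eight pairs out of ten stay within 1.1 kcal/mol; the ranking is kept in 462 of 483 ranked pairs; single reaction energies are shifted at least twice as much, 7.2 kcal/mol against 0.6 kcal/mol in the median; what is measured is the change of level, not the error of either level.

For this pair the rule is off by 0.6 kcal/mol, a miss within the 1.1 kcal/mol that covers eight pairs in ten; the chloro member lies lower at B3LYP/def2-SVP, while at B3LYP-D3(BJ)/def2-SVP no lower member can be named.

How often such an estimate holds was counted on some computed cases of the class; for further cases it may hold less often.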